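`C[C:3](/[CH:9]=[C:5](/c1cccnc1)[CH:8]=[CH2:7])=[C:1]=O`

C1-C7 is the bond you have to make, and you find it by comparing the two sides of this reaction: `C[C:3](/[CH:9]=[C:5](/c1cccnc1)[CH:8]=[CH2:7])=[C:1]=O>>C[C:3]1=[CH:9][C:5](c2cccnc2)=[CH:8][CH2:7][C:1]1=O`. As drawn, from left to right, this step is a six-electron ring closure of a dienylketene to a cyclohexa-2,4-dienone.

What do you have on the left? An open chain, and you can walk along it atom by atom. C1 is the ketene carbon: it carries the oxygen and is doubly bonded to C3. C3 is singly bonded to C9, C9 is doubly bonded to C5, C5 is singly bonded to C8, and C8 is doubly bonded to C7, the methylene end of the chain. And on the right? A six-membered ring made of C1, C3, C9, C5, C8 and C7, with the oxygen still on C1, now as a ketone carbonyl.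

Which bonds change, then? C1-C7 forms, and it is the one new bond of the step. It joins the two ends of the carbon chain, so the ring closes. No bond breaks outright. The others shift along the chain. C1-C3 drops to a single bond. C3-C9 rises to a double bond. C9-C5 drops to a single bond. C5-C8 rises to a double bond. C8-C7 drops to a single bond. That makes six bonds on your list, all in the same step. The carbon-oxygen double bond stands as drawn on both sides, and no hydrogen changes its atom: C7 has two hydrogens in the reactant and two in the product.

What does this step bear at the reacting atoms? C3, next to the ketene carbon, carries a methyl group. C5, between C9 and C8, carries a pyridine ring, with one ring carbon between the point of attachment and the ring nitrogen. C9 and C8 each carry one hydrogen. And the two atoms that join? C1 carries only its oxygen beyond its chain neighbour, and C7 only its hydrogens. Both groups stay on their atoms in the product: the methyl group on C3, beside the carbonyl carbon C1, and the pyridine ring on C5.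

A bond's progress is the share made of its change in Wiberg bond order from end to end of the path; the energies, electronic, in the gas phase, at B3LYP-D3(BJ)/def2-SVP, count from the minimum at the reactant end of the path. This step's barrier is 6.5 kcal/mol and its reaction energy -32.8 kcal/mol. At the saddle point C1-C7 measures 2.23 Å (bond order 0.26). The 138 steps of its class, computed alike, have a median of 27% for how far the forming bond has come at the saddle point, and eight of ten lie between 25% and 29%; here it is 25%: this step lies at the lower edge of that span, within a point of its end. These steps split at their median reaction energy, -29.2 kcal/mol: the more downhill half has its saddle points at a median of 25%, the other half at 28%: in this class the bonds have come less far at the saddle points of the more downhill steps; this step is of the more downhill half. Beside two other classes computed alike, from the most downhill on, each with its median reaction energy and the median of how far the bonds have come at its saddle points: 383 steps of the kind a 1,3-dipolar cycloaddition of an azimine to an alkyne: -50.3 kcal/mol, 30%; this step's own class, 138 steps: -29.2 kcal/mol, 27%; 37 steps of the kind a five-centre loss of nitrous acid from a nitroalkane: +18.9 kcal/mol, 61%. Within 2 points of the median of this step's class: there lie eight of ten or more of its steps, and so much a next step of the class has to allow for; less far the more downhill that next step is.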